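Let us start with what is drawn. The open chain is `C/[N:7]=[C:4](O)\[CH:2]=[CH:6]\N`. N7 carries a methyl group and is double-bonded to C4. C4 carries a hydroxy group and is singly bonded to C2. C2 is double-bonded to C6, and C6 carries an amino group. The product is `C[N:7]1[C:4](O)=[CH:2][C@@H:6]1N`, a ring of four atoms: N7, C4, C2 and C6.

Now the bonds. C6-N7 forms, and that closes the ring. C2-C6 drops to a single bond. C4-C2 rises to a double bond. C4-N7 drops to a single bond. Nothing breaks, so the chain keeps all its atoms and simply joins its two ends.

What would one expect from the drawing alone? The forecaster reasoned that only one new bond is made while the double bonds shift, so the path should run through a single transition state without a pause. The forecaster argued that a small ring with a double bond inside it would be costly to make, and that the open chain should also give up its conjugation on closing. It reasoned that the closure would be strongly endothermic, so the barrier should be high. The forecaster thought that the amino and hydroxy groups might take something off that barrier. The forecaster inferred that the cost of the ring would build up only as N7 and C6 come close, so the transition state should look like the product.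

We need two conventions on the board. For the energies, barriers are counted from the minimum at the reactant end of the path; unless something else is named they are given in electronic energy, in the gas phase, at B3LYP-D3(BJ)/def2-SVP. For the bonds, by bond order is meant the Wiberg bond order in the IAO basis.

We walk the path from the open end and keep our eyes on the gap between C6 and N7. The calculation gives us a point near the start: at 2% of the stretch of the path in which the bonds change the electronic energy at B3LYP-D3(BJ)/def2-SVP in the gas phase is 30.3 kcal/mol above the minimum at the reactant end of the path, with C6-N7 at 2.54 Å (bond order 0.10).

Where is the top? According to the calculation, the transition state comes at 48% of the stretch of the path in which the bonds change. On its position: the blind forecast that the transition state would be late does not hold: judged by how far the bond changes have come, the transition state is central.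

How high is it? The calculation gives a 44.9 kcal/mol barrier in electronic energy above the minimum at the reactant end of the path at B3LYP-D3(BJ)/def2-SVP in the gas phase. On the same geometries it gives a 45.4 kcal/mol barrier in electronic energy above the minimum at the reactant end of the path at ωB97M-V/def2-TZVP//B3LYP-D3(BJ)/def2-SVP in the gas phase. On the height: the blind forecast of 38.0 kcal/mol for the barrier in electronic energy above the minimum at the reactant end of the path at B3LYP-D3(BJ)/def2-SVP in the gas phase came out 6.9 kcal/mol too low.

Next we look at the same two atoms on the product side of the path, where the ring is drawn closed. There the calculation shows that at 99% of the stretch of the path in which the bonds change the electronic energy at B3LYP-D3(BJ)/def2-SVP in the gas phase is 32.4 kcal/mol above the minimum at the reactant end of the path, with C6-N7 at 1.63 Å (bond order 0.81).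

One question is left, on how the path is divided: the blind forecast that the path would run in one stage holds: along the path the bonds change in one stage.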